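`O=[C:8]=[CH:5]F.Fc1cc(F)cc([CH:6]=[O:9])c1>>O=[C:8]1[C@H:5](F)[C@H:6](c2cc(F)cc(F)c2)[O:9]1`

`CS[CH:5]=[C:8]=O.Fc1cc(F)cc([CH:6]=[O:9])c1>>CS[C@H:5]1[C:8](=O)[O:9][C@H:6]1c1cc(F)cc(F)c1`

Read from left to right, both reactions drawn here are of one class: each is a [2+2] cycloaddition of a ketene with a carbonyl compound to a beta-lactone.

Both the fluoro member and the methylthio member use the same aldehyde: a benzene ring that carries a formyl group and two fluorine atoms, each fluorine meta to the formyl group. The formyl carbon is C6 and the formyl oxygen is O9. The partner in each member is a ketene, in which C8 stands between the ketene oxygen and C5, with a double bond to each, and C5 bears one hydrogen and one further group. The same two bonds form in both members: C5-C6 joins the substituted ketene carbon to the formyl carbon, and C8-O9 joins the central ketene carbon to the formyl oxygen. C5-C8 drops to a single bond, and so does C6-O9. No bond is drawn as broken. The one group that differs sits directly on C5, an atom of the new C5-C6 bond: a fluorine atom in the fluoro member, and a methylthio group, attached through sulfur, in the methylthio member. Each product is a beta-lactone, a four-membered ring of three carbons and one oxygen. Its ring runs from C8 through O9, C6 and C5 back to C8. C8 keeps the former ketene oxygen as the lactone carbonyl oxygen, C6 carries the difluorophenyl ring, and C5 keeps its hydrogen and its group.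

Each structure is the one optimised at B3LYP-D3(BJ)/def2-SVP, whatever the level of its energy; the kind of energy and the medium stay the same throughout: electronic energy, in the gas phase; no lower barrier is named where the two lie within 1.0 kcal/mol; either member's barrier starts from the separated molecules.

At B3LYP/def2-SVP the calculation gives 13.5 kcal/mol for the fluoro member and 22.0 kcal/mol for the methylthio member; between the two lies a gap of 8.5 kcal/mol, the fluoro member being the lower.

The fluoro member comes to a barrier of 8.1 kcal/mol at B3LYP-D3(BJ)/def2-SVP, the methylthio member to one of 15.0 kcal/mol; between the two lies a gap of 6.9 kcal/mol, the fluoro member being the lower.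

With the change of level the fluoro member's barrier moves by -5.4 kcal/mol and the methylthio member's by -7.0 kcal/mol; with its sign, as the methylthio member's barrier less the fluoro member's, the gap reads +8.5 kcal/mol and then +6.9 kcal/mol: a move of 1.6 kcal/mol.

Taking the counted pairs of the class together, 461 pairs of 357 reactions, the sizes of the moves have these medians: 5.6 kcal/mol for a barrier, 0.7 kcal/mol for a gap; for eight of ten gaps the move is 1.4 kcal/mol or less; counted over the 356 pairs whose gap is called at B3LYP/def2-SVP: the same order at B3LYP-D3(BJ)/def2-SVP in 318, the other order in 1, too close to call in 37; this pair is among those counted.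

If a further pair of this class is in question, the gap at B3LYP-D3(BJ)/def2-SVP is estimated as the gap at B3LYP/def2-SVP, plus or minus 1.4 kcal/mol in eight cases of ten; a single barrier is another matter: its median move, 5.6 kcal/mol, is at least twice the gap's, 0.7 kcal/mol; the 1.4 kcal/mol comes from the spread of the gaps' moves and holds nothing of the error of either level.

Here the gap moves by 1.6 kcal/mol and so lies beyond the 1.4 kcal/mol that eight of ten keep; and the order stands: the lower barrier is the fluoro member's at B3LYP/def2-SVP and at B3LYP-D3(BJ)/def2-SVP.

How often such an estimate holds was counted on some computed cases of the class; for further cases it may hold less often.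

With the geometries unchanged, a better level, ωB97M-V/def2-TZVP, gives barriers of 13.3 kcal/mol for the fluoro member and 23.0 kcal/mol for the methylthio member.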